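`CC[c:1]1o[cH:6][cH:7][cH:3]1.C/[N:5]=[CH:9]/c1ccoc1`

Notes to self on the furan and imine step. On the furan side, C1 carries the ethyl group and is bonded to the ring oxygen and to C3. C6, the other carbon next to that oxygen, carries only hydrogen and is bonded to C7. On the imine side, N5 carries the methyl group, and C9 carries a hydrogen and a second furan ring. The whole step is `CC[c:1]1o[cH:6][cH:7][cH:3]1.C/[N:5]=[CH:9]/c1ccoc1>>CC[C@@:1]12O[C@@H:6]([CH:7]=[CH:3]1)[C@H:9](c1ccoc1)[N:5]2C`.

As drawn, from left to right, this step is a hetero-Diels-Alder reaction of a diene with a heterodienophile.

The two new bonds are C6-C9 and C1-N5. C7-C3 rises to a double bond, and C6-C7, C3-C1 and C9-N5 each drop to a single bond. The ring oxygen ends up as a bridge between C1 and C6. This path is the exo one, and at its transition state the reacting atoms form a ring of six atoms.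

The forecaster reasoned that the furan ring would pay a lot for surrendering its aromatic stabilization. It thought that an imine with no electron-withdrawing activation would be a poor frontier-orbital match for the furan. It judged that the mildly donating furan ring on C9 would give no help. Both effects should push the barrier up.

The forecaster argued that trading two pi bonds for two sigma bonds should release energy. It reasoned that the sacrificed aromatic stabilization would shrink that gain. It thought that the carbon-nitrogen pi bond would partly offset the sigma gain as well. It expected a reaction still downhill in electronic energy.

Now for the height of the climb. Convention for these notes: what follows is electronic energy at ωB97M-V/def2-TZVP on geometries from B3LYP-D3(BJ)/def2-SVP in the gas phase, with each barrier counted from the separated molecules, wherever nothing else is named. The calculation finds a barrier that comes to 27.2 kcal/mol in electronic energy above the separated molecules at ωB97M-V/def2-TZVP//B3LYP-D3(BJ)/def2-SVP in the gas phase. The blind forecast of 28.0 kcal/mol for the barrier in electronic energy above the separated molecules at ωB97M-V/def2-TZVP//B3LYP-D3(BJ)/def2-SVP in the gas phase proved 0.8 kcal/mol too high, which counts as a hit.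

From here I go through the kinds of energy one at a time. Next on the ladder stands a barrier that comes to 28.2 kcal/mol in electronic energy with zero-point energy above the separated molecules at ωB97M-V/def2-TZVP//B3LYP-D3(BJ)/def2-SVP in the gas phase.

The enthalpy of activation is the heat content of the saddle point minus that of the separated molecules, with zero-point energy, thermal energy and the pressure-volume term included on both sides. On that footing the saddle point has a barrier that comes to 27.5 kcal/mol in enthalpy above the separated molecules at ωB97M-V/def2-TZVP//B3LYP-D3(BJ)/def2-SVP in the gas phase.

Free energy enters with a barrier that comes to 42.0 kcal/mol in free energy (harmonic, 1 atm) above the separated molecules at ωB97M-V/def2-TZVP//B3LYP-D3(BJ)/def2-SVP in the gas phase. Treating the low modes separately brings a barrier that comes to 42.7 kcal/mol in free energy (low modes after Grimme, 1 atm) above the separated molecules at ωB97M-V/def2-TZVP//B3LYP-D3(BJ)/def2-SVP in the gas phase. The other standard state comes with a barrier that comes to 40.1 kcal/mol in free energy (harmonic, 1 M) above the separated molecules at ωB97M-V/def2-TZVP//B3LYP-D3(BJ)/def2-SVP in the gas phase. With both changes in place, the ladder ends on a barrier that comes to 40.8 kcal/mol in free energy (low modes after Grimme, 1 M) above the separated molecules at ωB97M-V/def2-TZVP//B3LYP-D3(BJ)/def2-SVP in the gas phase.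

Now where the step leads. The path closes with a 2.3 kcal/mol reaction energy in electronic energy between the minima at the two ends of the path at ωB97M-V/def2-TZVP//B3LYP-D3(BJ)/def2-SVP in the gas phase. It also carries a 9.2 kcal/mol reaction energy in electronic energy between the minima at the two ends of the path at B3LYP-D3(BJ)/def2-SVP in the gas phase. The relaxed molecules give a -2.0 kcal/mol reaction energy in electronic energy between the separate, relaxed molecules of the two sides at ωB97M-V/def2-TZVP//B3LYP-D3(BJ)/def2-SVP in the gas phase. The blind forecast of -9.0 kcal/mol for the reaction energy in electronic energy between the separate, relaxed molecules of the two sides at ωB97M-V/def2-TZVP//B3LYP-D3(BJ)/def2-SVP in the gas phase proved 7.0 kcal/mol too low.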